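What is meant by the barrier of the step `N#Cc1ccc([C:1]2=[CH:7][CH:8]=[CH:6][C@@H:9]2[SiH3:5])cc1>>N#Cc1ccc([C@@:1]2([SiH3:5])[CH:7]=[CH:8][CH:6]=[CH:9]2)cc1`, and which numbers can be quoted for it?

Si5-C1 forms and Si5-C9 breaks: these are the one bond made and the one bond lost. In the same step C9-C6 rises to a double bond, C7-C8 rises to a double bond, C1-C7 drops to a single bond and C8-C6 drops to a single bond. Read from the structures, the silyl group moves from C9, which carries a hydrogen, to the neighbouring ring carbon C1, which carries the aryl ring with its cyano group. C1 ends as the saturated ring carbon, bearing both the silyl group and the aryl ring, and C9 ends with one hydrogen and a double bond to C6. Reactant and product each contain a five-membered carbon ring beside a benzene ring.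

As drawn, from left to right, this step is a [1,5]-sigmatropic shift of a silyl group around a cyclopentadiene ring.

Three questions are open. How high does the saddle point stand above the reactant? From which structure is that height counted? How far does the number move when the energy is evaluated differently on the same geometries?

Energies are given in electronic energy at ωB97M-V/def2-TZVP//B3LYP-D3(BJ)/def2-SVP in the gas phase, unless something else is named, and a barrier is counted from the reactant at its lowest located minimum. The step has a barrier of 14.7 kcal/mol in electronic energy above the reactant at its lowest located minimum at ωB97M-V/def2-TZVP//B3LYP-D3(BJ)/def2-SVP in the gas phase.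

One molecule takes part in this step, so each zero of the count is a structure of that molecule. The end of the path that leads from the saddle point to the reactant side is a starting point of its own. Counted from it, the calculation arrives at a barrier of 14.7 kcal/mol in electronic energy above the minimum at the reactant end of the path at ωB97M-V/def2-TZVP//B3LYP-D3(BJ)/def2-SVP in the gas phase.

Next comes the third question, on the evaluation of the energy. On the geometries optimised at B3LYP-D3(BJ)/def2-SVP, the saddle point's and those of the minima on both sides, the barrier in electronic energy above the reactant at its lowest located minimum in the gas phase comes to 17.4 kcal/mol at B3LYP-D3(BJ)/def2-SVP, 14.6 kcal/mol at M06-2X/6-311+G(d,p), 15.1 kcal/mol at M06-2X/6-31G(d), 16.7 kcal/mol at ωB97X-D/def2-SVP and 14.7 kcal/mol at ωB97M-V/def2-TZVP. The level that supplied the geometries serves as the reference for three shifts. Going from B3LYP-D3(BJ)/def2-SVP to M06-2X/6-311+G(d,p)//B3LYP-D3(BJ)/def2-SVP, in electronic energy in the gas phase, lowers the barrier, counted from the reactant at its lowest located minimum, by 2.8 kcal/mol. Next, going from B3LYP-D3(BJ)/def2-SVP to M06-2X/6-31G(d)//B3LYP-D3(BJ)/def2-SVP, in electronic energy in the gas phase, lowers the barrier, counted from the reactant at its lowest located minimum, by 2.4 kcal/mol. Finally, going from B3LYP-D3(BJ)/def2-SVP to ωB97X-D/def2-SVP//B3LYP-D3(BJ)/def2-SVP, in electronic energy in the gas phase, moves the barrier, counted from the reactant at its lowest located minimum, by 0.7 kcal/mol, which counts as about the same.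

Where does the step lead? The step has a reaction energy in electronic energy between the minima at the two ends of the path at B3LYP-D3(BJ)/def2-SVP in the gas phase that comes to 7.9 kcal/mol. The calculation ends on a reaction energy in electronic energy between the minima at the two ends of the path at ωB97M-V/def2-TZVP//B3LYP-D3(BJ)/def2-SVP in the gas phase that comes to 5.5 kcal/mol.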